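Question: how does the ring closure `[H]/[N:8]=[CH:2]\C.C[C:7](N)=[O:4]>>C[C@@:7]1(N)[O:4][C@H:2](C)[NH:8]1` run along its path, where does its transition state lie, and how high is its barrier?

The answer starts from the drawn structures. The imine `[H]/[N:8]=[CH:2]\C` has a double bond between C2 and N8. C2 carries a methyl group and a hydrogen, and N8 carries a hydrogen. The amide `C[C:7](N)=[O:4]` has a double bond between C7 and O4, and C7 carries a methyl group and an amino group. In the product `C[C@@:7]1(N)[O:4][C@H:2](C)[NH:8]1` these four atoms make up a ring of four. C7-N8 forms and O4-C2 forms. C7-O4 drops to a single bond, and C2-N8 drops to a single bond. The reacting atoms stand in a ring of four atoms at the transition state as well.

The forecaster reasoned that a square closure of two double bonds should run unevenly through a single saddle point. It reasoned that N8 with its lone pair would be the best nucleophile and, mistakenly, that C7 would be the only electrophilic carbon, when in fact the imine carbon C2 is electrophilic too. O4 was expected to attack C2 only once the attack at C7 had pushed negative charge onto it. The forecaster concluded that C7-N8 would change ahead of O4-C2 and that the path would fall into two stages. The barrier was expected to be high, since the forecaster judged the amide carbonyl deactivated by its amino group, the imine unactivated, the ring costly to close and no catalyst at hand. The forecaster thought that the reaction would be uphill or close to thermoneutral, so it expected a late transition state.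

Now the path itself. On conventions, what follows is electronic energy at B3LYP-D3(BJ)/def2-SVP in the gas phase wherever nothing else is named, with each barrier counted from the complex of the two partners, and by bond order is meant the Wiberg bond order in the IAO basis. The thing to look at on the way up is the pair of contacts across the ring: 27% into the stretch of the path in which the bonds change, the electronic energy at B3LYP-D3(BJ)/def2-SVP in the gas phase stands at 39.9 kcal/mol above the complex of the two partners; C7-N8 is 2.16 Å long (bond order 0.11), O4-C2 is 1.97 Å long (0.17). Where is the top? The transition state lies at 49% of the stretch of the path in which the bonds change. On its position, the blind forecast that the transition state would be late does not hold: judged by how far the bond changes have come, the transition state is central. The calculation gives a 50.3 kcal/mol barrier in electronic energy above the complex of the two partners at B3LYP-D3(BJ)/def2-SVP in the gas phase. Beside it stands a 49.0 kcal/mol barrier in electronic energy above the complex of the two partners at ωB97M-V/def2-TZVP//B3LYP-D3(BJ)/def2-SVP in the gas phase. On the height, the blind forecast of 40.0 kcal/mol for the barrier in electronic energy above the complex of the two partners at B3LYP-D3(BJ)/def2-SVP in the gas phase came out 10.3 kcal/mol too low.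

Do the two new bonds change one after the other? The calculation finds that C7-N8 is half changed at 56% of the stretch of the path in which the bonds change, and that O4-C2 is half changed at 50% of that stretch. On the sequence, the blind forecast that C7-N8 would change before O4-C2 along the path is one that the numbers lean against: they put O4-C2 ahead, though not by enough on every measure for a firm call. On the form of the path, the forecast that the path would run in two stages does not hold: the path runs in one stage.

What remains to look at is the ring near the product end of the stretch: 97% into the stretch of the path in which the bonds change, the electronic energy at B3LYP-D3(BJ)/def2-SVP in the gas phase stands at 24.8 kcal/mol above the complex of the two partners; C7-N8 is 1.63 Å long (bond order 0.84), O4-C2 is 1.47 Å long (0.89).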